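`CC[N+:5](=[CH2:4])[O-:8].CC[N:7]=[C:2]=[S:3]`

An ethyl group sits on N5, and N5 also carries the methylene carbon C4 and the oxygen O8. As drawn, N5 bears a formal positive charge and O8 a formal negative one. A second ethyl group sits on N7, which is double-bonded to C2, and C2 is double-bonded in turn to S3. The reaction as drawn is `CC[N+:5](=[CH2:4])[O-:8].CC[N:7]=[C:2]=[S:3]>>CC[N:5]1[CH2:4][S:3]/[C:2](=[N:7]/CC)[O:8]1`. Partner A is `[CH2:4]=[N+:5]([O-:8])CC`, which bears C4, N5 and O8, and partner B is `CC[N:7]=[C:2]=[S:3]`, which bears C2, S3 and N7.

As drawn, from left to right, this step is a 1,3-dipolar cycloaddition of a nitrone to an isothiocyanate. This way round at the carbon-sulfur double bond is one of several ways in which these two partners could add: at either double bond of the isothiocyanate group, and either way round at each; calculation alone does not settle which way such partners take in an experiment.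

Two bonds form: C4-S3 and O8-C2. The product, `CC/[N:7]=[C:2]1\[O:8][N:5](CC)[CH2:4][S:3]1`, holds a five-membered ring. C4-N5 drops to a single bond, and S3-C2 drops to a single bond. Do the two new bonds arise in one single passage, or does an intermediate stand between them?

What does the structure look like at the saddle point? The optimised geometry has a single imaginary frequency of 420i cm-1 and 2.46 Å for C4-S3 and 1.84 Å for O8-C2 at the transition state.

The next matter is how the bonding is shared out at that point. By bond order is meant the Wiberg bond order in the IAO basis, by charge the IAO charge, at B3LYP-D3(BJ)/def2-SVP. In the calculation, C4-S3 has made 41% of its change in bond order at the transition state, and O8-C2 has made 48% of its change in bond order. Of the two drawn double bonds that end as single ones, the same structure shows a bond order of 1.45 for C4-N5 and a bond order of 1.39 for S3-C2. The path has a single stage, and the transition state is central.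

Which way does charge pass between the two molecules? Partner A has given up 0.12 e of charge at the transition state, and partner B has taken up 0.12 e of charge at the transition state.

What does it cost to bend each partner into its shape at the saddle point, and what comes back once they meet? Energies are given in electronic energy at ωB97M-V/def2-TZVP//B3LYP-D3(BJ)/def2-SVP in the gas phase and a barrier is counted from the separated molecules, unless something else is named. For the bending, the electronic distortion energy of partner B at B3LYP-D3(BJ)/def2-SVP in the gas phase, 21.7 kcal/mol, is larger than that of partner A, 13.0 kcal/mol. Between the bent partners the calculation finds an electronic interaction energy of -27.3 kcal/mol between the two distorted partners at the transition state at B3LYP-D3(BJ)/def2-SVP in the gas phase.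

How high is the barrier, then? The climb comes out as a 10.3 kcal/mol barrier above the separated molecules, in electronic energy at ωB97M-V/def2-TZVP//B3LYP-D3(BJ)/def2-SVP in the gas phase.

And where does the step end? Beyond the saddle point lies the ring, with a reaction energy of -20.7 kcal/mol between the separate, relaxed molecules of the two sides, in electronic energy at ωB97M-V/def2-TZVP//B3LYP-D3(BJ)/def2-SVP in the gas phase.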